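`CO[C:3]([O:9][CH2:5][C:2](c1ccccc1)=[CH2:4])=[S:8]>>CO[C:3](=[O:9])[S:8][CH2:4][C:2](c1ccccc1)=[CH2:5]`

`CO[C:3]([O:9][CH2:5][C:2](c1ccccc1F)=[CH2:4])=[S:8]>>CO[C:3](=[O:9])[S:8][CH2:4][C:2](c1ccccc1F)=[CH2:5]`

The two reactions shown share their class: either one, taken from left to right as drawn, is a [3,3] rearrangement of an O-allylic thiono compound to the S-allylic thiolo compound, drawn as one step.

The single change between the two structures is a fluorine atom on the benzene ring of the 2-fluorophenyl member, at a position where the phenyl member has a hydrogen. The left-hand side of each reaction has the thiocarbonyl carbon C3, doubly bonded to S8, and an allylic chain attached to C3 through O9; the chain runs from O9 through the methylene carbon C5 and the substituted carbon C2 to the terminal methylene carbon C4. The right-hand side of each reaction has the carbonyl carbon C3, and the allylic chain is attached to it through S8; this chain runs from S8 through the methylene carbon C4 and C2 to the terminal methylene carbon C5.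

In both members, S8-C4 is a new bond and O9-C5 is lost. C3-O9 rises to a double bond and S8-C3 drops to a single bond. C5-C2 rises to a double bond and C2-C4 drops to a single bond.

On each side of both reactions, the changed group stands on C2, the middle carbon of the allylic chain and an atom whose bonds change. The fluorine atom itself is further off: it sits on the ring carbon next to the ring carbon bonded to C2.

At neither level is a structure relaxed again: reactants and products stand as optimised at B3LYP-D3(BJ)/def2-SVP; lower means further towards the negative; at 1.0 kcal/mol or less apart, two reaction energies are too close to call; both reaction energies are defined alike: the difference between the reactant and the product, each at its lowest located minimum, with the left-hand side subtracted; what is compared throughout is the electronic reaction energy in the gas phase.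

At B3LYP/def2-SVP, -14.5 kcal/mol is computed as the reaction energy of the phenyl member, -12.5 kcal/mol as that of the 2-fluorophenyl member; the two differ by 2.0 kcal/mol, with the phenyl member the lower.

For the reaction energy at B3LYP-D3(BJ)/def2-SVP the calculation returns -15.0 kcal/mol for the phenyl member and -14.8 kcal/mol for the 2-fluorophenyl member: too close to call, the difference being 0.2 kcal/mol.

Run the 2-fluorophenyl member's reaction forwards and the phenyl member's backwards, on paper: the energy of that exchange is the 2-fluorophenyl member's reaction energy less the phenyl member's.

The step from B3LYP/def2-SVP to B3LYP-D3(BJ)/def2-SVP changes the reaction energy of the phenyl member by -0.5 kcal/mol and that of the 2-fluorophenyl member by -2.3 kcal/mol: the difference goes from +2.0 kcal/mol to +0.2 kcal/mol, a change of 1.8 kcal/mol.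

From 121 reactions of this class 143 pairs were formed and counted: by size, reaction energies shift by 1.0 kcal/mol in the median and differences change by 1.1 kcal/mol; eight in ten differences change by no more than 2.0 kcal/mol; a lower member can be named at B3LYP/def2-SVP in 73 pairs: at B3LYP-D3(BJ)/def2-SVP the same member is lower in 40, the other in 3, and the call is too close in 30; that count includes this pair.

For a pair of the class that was not counted, take the difference at B3LYP-D3(BJ)/def2-SVP to be its value at B3LYP/def2-SVP: within 2.0 kcal/mol of that value eight times out of ten; of the 73 ranked pairs the ranking survives in 40; here the difference is no steadier than a single reaction energy, whose median shift is 1.0 kcal/mol against 1.1 kcal/mol; the accuracy of either level is not what these counts test.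

The rule, applied to this pair, misses by 1.8 kcal/mol, within the 2.0 kcal/mol allowed; and a ranking is possible at B3LYP/def2-SVP (the phenyl member lower) but not at B3LYP-D3(BJ)/def2-SVP.

How often such an estimate holds was counted on some computed cases of the class; for further cases it may hold less often.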